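Let us look at what is on the board before we ask anything of it: `CC(=O)[C:1]1=[CH:7][CH:3]=[CH:9][CH2:6][S:8]1>>CC(=O)[C:1](/[CH:7]=[CH:3]\[CH:9]=[CH2:6])=[S:8]`. On the left we have a six-membered ring with one sulfur in it. An acetyl group sits on C1, the ring carbon bonded to S8, and nothing but hydrogen sits on the other ring carbons. C6 is the saturated ring carbon: it carries two hydrogens and is bonded to S8 and C9. On the right the ring is gone. The acetyl group still sits on C1, but C1 now has a double bond to S8, and the chain runs from C1 through C7, C3 and C9 to a methylene end at C6.

The step drawn here, read from left to right, is a six-electron ring opening of a 2H-thiopyran, in which the bond from sulfur to the saturated ring carbon breaks, to an open-chain thiocarbonyl compound with a cis middle double bond.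

Reading the two drawings against each other, S8-C6 breaks. S8-C1, C6-C9 and C3-C7 each rise to a double bond, while C9-C3 and C7-C1 each drop to a single bond.

Now let us follow a forecaster's reasoning from the structures alone. The forecaster reasoned that the long soft bond from S8 to C6 would not be particularly strong. It expected the acetyl group on C1 to ease the cleavage through polarization. Both features should bear on the height of the barrier. The forecaster judged that the ring-closed form would remain the more stable species. It reasoned that turning a carbon-sulfur single bond into a double bond would be unfavourable, and it thought that the conjugation gained in the open chain would fall short of paying for that. The forecaster concluded that the step would run uphill.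

We want energies now, and we agree on this: unless something else is named, an energy here is an electronic energy at ωB97M-V/def2-TZVP on geometries from B3LYP-D3(BJ)/def2-SVP in the gas phase and a barrier is counted from the reactant at its lowest located minimum.

How high is the climb, then? The calculation gives the opening a 32.7 kcal/mol barrier above the reactant at its lowest located minimum, in electronic energy at ωB97M-V/def2-TZVP//B3LYP-D3(BJ)/def2-SVP in the gas phase. The blind forecast of 29.0 kcal/mol for the barrier in electronic energy above the reactant at its lowest located minimum at ωB97M-V/def2-TZVP//B3LYP-D3(BJ)/def2-SVP in the gas phase proved 3.7 kcal/mol too low.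

Now we hold the structures fixed and swap the method. Level after level on the same structures (the saddle point and the minima on both sides, from B3LYP-D3(BJ)/def2-SVP), the barrier in electronic energy above the reactant at its lowest located minimum in the gas phase reads 25.5 kcal/mol at B3LYP-D3(BJ)/def2-SVP, 25.4 kcal/mol at B3LYP/6-31G(d), 25.5 kcal/mol at B3LYP-D3(BJ)/6-31G(d), 30.3 kcal/mol at M06-2X/6-311+G(d,p) and 32.7 kcal/mol at ωB97M-V/def2-TZVP.

Let us take the shifts against the geometry's own level one at a time. To begin, going from B3LYP-D3(BJ)/def2-SVP to B3LYP/6-31G(d)//B3LYP-D3(BJ)/def2-SVP, in electronic energy in the gas phase, moves the barrier, counted from the reactant at its lowest located minimum, by 0.1 kcal/mol: the two values count as about the same. Next on the board, going from B3LYP-D3(BJ)/def2-SVP to B3LYP-D3(BJ)/6-31G(d)//B3LYP-D3(BJ)/def2-SVP, in electronic energy in the gas phase, moves the barrier, counted from the reactant at its lowest located minimum, by 0.0 kcal/mol: the two values count as about the same. And for the third comparison, going from B3LYP-D3(BJ)/def2-SVP to M06-2X/6-311+G(d,p)//B3LYP-D3(BJ)/def2-SVP, in electronic energy in the gas phase, raises the barrier, counted from the reactant at its lowest located minimum, by 4.8 kcal/mol.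

Where does the step lead once the ring is open? The path ends on a 28.0 kcal/mol reaction energy between the minima at the two ends of the path, in electronic energy at ωB97M-V/def2-TZVP//B3LYP-D3(BJ)/def2-SVP in the gas phase. Its ends also show a 22.1 kcal/mol reaction energy between the minima at the two ends of the path, in electronic energy at B3LYP-D3(BJ)/def2-SVP in the gas phase. The step carries a 22.6 kcal/mol reaction energy between the reactant and the product, each at its lowest located minimum, in electronic energy at ωB97M-V/def2-TZVP//B3LYP-D3(BJ)/def2-SVP in the gas phase. On the balance between the two sides, the blind forecast of 9.0 kcal/mol for the reaction energy in electronic energy between the reactant and the product, each at its lowest located minimum at ωB97M-V/def2-TZVP//B3LYP-D3(BJ)/def2-SVP in the gas phase proved 13.6 kcal/mol too low.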